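`CC(C)[C@@H:3]([CH2:6][CH:9]=[CH2:1])[CH:5]=[CH2:8]>>CC(C)/[CH:3]=[CH:5]/[CH2:8][CH2:1][CH:9]=[CH2:6]`

`C[Si](C)(C)O[C@@H:3]([CH2:6][CH:9]=[CH2:1])[CH:5]=[CH2:8]>>C[Si](C)(C)O/[CH:3]=[CH:5]/[CH2:8][CH2:1][CH:9]=[CH2:6]`

Read from left to right, both reactions drawn here are of one class: each is a Cope rearrangement.

What stays the same in the isopropyl member and the trimethylsiloxy member is the six-carbon chain that reacts: C1, C9, C6, C3, C5, C8 in that order, with a double bond at each end, C1-C9 and C5-C8. C3 is a stereocentre that carries a hydrogen, the vinyl arm C5-C8 and the allyl arm through C6. In both reactions C1-C8 forms and C6-C3 breaks, and the reacting atoms make a ring of six atoms at the transition state. C9-C6 rises to a double bond and C3-C5 rises to a double bond, while C1-C9 drops to a single bond and C5-C8 drops to a single bond. The one group that is changed is the substituent on C3, an atom that loses a bond: the isopropyl member has an isopropyl group there, bound through carbon, and the trimethylsiloxy member a trimethylsiloxy group, bound through oxygen. Each product is an open-chain diene with a terminal double bond C9-C6 and an internal double bond C3-C5, drawn trans, which bears the changed group on C3; C8 and C1 form a two-carbon link between the two alkene units.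

Which barrier is the lower is said only for gaps over 1.0 kcal/mol; a barrier means, for both members, the height above the reactant at its lowest located minimum; electronic energy and the gas phase apply to every barrier here; the energies at both levels rest on the geometries optimised at B3LYP-D3(BJ)/def2-SVP.

At B3LYP-D3(BJ)/def2-SVP the calculation gives 31.7 kcal/mol for the isopropyl member and 32.5 kcal/mol for the trimethylsiloxy member: the two lie 0.8 kcal/mol apart, too close to call.

The isopropyl member comes to a barrier of 31.5 kcal/mol at B3LYP-D3(BJ)/def2-TZVP, the trimethylsiloxy member to one of 32.7 kcal/mol, a gap of 1.2 kcal/mol with the isopropyl member as the lower.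

Between B3LYP-D3(BJ)/def2-SVP and B3LYP-D3(BJ)/def2-TZVP the two barriers move by -0.2 kcal/mol (the isopropyl member) and +0.2 kcal/mol (the trimethylsiloxy member); the gap, the trimethylsiloxy member's barrier less the isopropyl member's, goes from +0.8 kcal/mol to +1.2 kcal/mol: a move of 0.4 kcal/mol.

Over 279 counted pairs, made of 226 reactions of this class, a single barrier moves by a median of 0.4 kcal/mol, the gap of a pair by a median of 0.3 kcal/mol, signs left aside; eight of ten gaps stay within 0.6 kcal/mol; where the gap is called at B3LYP-D3(BJ)/def2-SVP, in 170 pairs, the order holds at B3LYP-D3(BJ)/def2-TZVP in 158, turns in none and is too close to call in 12; the class's count takes in this pair too.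

For a further pair of this class, the estimate of the gap at B3LYP-D3(BJ)/def2-TZVP is the gap at B3LYP-D3(BJ)/def2-SVP, to within 0.6 kcal/mol in eight cases of ten; the barriers themselves move somewhat further: 0.4 kcal/mol in the median against 0.3 kcal/mol, less than twice as far; these numbers are on the change of level alone, not on how true either level is.

Worked on this pair: a move of 0.4 kcal/mol, within the allowance of 0.6 kcal/mol; too close to call at B3LYP-D3(BJ)/def2-SVP, the pair's order is called at B3LYP-D3(BJ)/def2-TZVP: the isopropyl member has the lower barrier.

How often such an estimate holds was counted on some computed cases of the class; for further cases it may hold less often.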